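Draw the two partners side by side before looking at any number. In `N#CC[C:2](CC#N)=[S+:5][O-:4]` the carbon C2 carries two cyanomethyl groups and a double bond to S5, and S5 carries O4, with a formal plus on sulfur and a formal minus on oxygen. In `C[C:3]#[C:1]Br` the triple bond runs between C1, which holds the bromine, and C3, which holds a methyl group. C2 and O4 are the two free ends of the three-atom unit, so either end can meet either alkyne carbon, and that is the fork.

On the bromo-bearing carbon at oxygen path, C2-C3 forms and O4-C1 forms, giving `C[C:3]1=[C:1](Br)[O:4][S:5][C:2]1(CC#N)CC#N`. On the bromo-bearing carbon at carbon path, C2-C1 forms and O4-C3 forms, giving `C[C:3]1=[C:1](Br)[C:2](CC#N)(CC#N)[S:5][O:4]1`. Either way two bonds form and a five-membered ring closes. C2-S5 drops to a single bond, and the triple bond of the alkyne ends up as a ring double bond.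

Which way round should the partners meet? The forecaster reasoned that the two cyanomethyl groups would make C2 the electrophilic end of the three-atom unit. The formal negative charge on O4 should make it the nucleophilic end. On the alkyne, a nucleophile was thought to prefer C3, with the developing negative charge held on the carbon bearing bromine. The forecaster expected that C1 would be the relatively electron-rich end and would best accept a bond from an electron-poor partner. The forecaster reasoned that matching these tendencies would put O4 onto C3 and C2 onto C1. Bromine beside C2 should cost something, but the forecaster judged that the electronic matching would outweigh that cost. The forecaster expected that the bromo-bearing carbon at carbon path would have the lower barrier, and it guessed a definite size for the gap.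

The level is ωB97M-V/def2-TZVP//B3LYP-D3(BJ)/def2-SVP in the gas phase and the energies are given in electronic energy, unless something else is named; a barrier is counted from the separated molecules. On the order of the two barriers, the blind forecast that the bromo-bearing carbon at carbon path would have the lower barrier holds: the barrier in electronic energy above the separated molecules at ωB97M-V/def2-TZVP//B3LYP-D3(BJ)/def2-SVP in the gas phase on the bromo-bearing carbon at carbon path, 20.9 kcal/mol, is lower than that on the bromo-bearing carbon at oxygen path, 25.6 kcal/mol. The blind forecast of 2.0 kcal/mol for the gap by which the bromo-bearing carbon at carbon path would lie below the other, both barriers taken in electronic energy above the separated molecules at ωB97M-V/def2-TZVP//B3LYP-D3(BJ)/def2-SVP in the gas phase, came out 2.7 kcal/mol too small. In the calculation the bromo-bearing carbon at carbon path is favoured over the bromo-bearing carbon at oxygen path, of the paths computed: the barrier in electronic energy above the separated molecules at ωB97M-V/def2-TZVP//B3LYP-D3(BJ)/def2-SVP in the gas phase of the bromo-bearing carbon at oxygen path lies 4.7 kcal/mol above that of the bromo-bearing carbon at carbon path.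

What do the two saddle points look like? On both paths the reacting atoms form a ring of five atoms at the transition state. The bond orders are of Wiberg's kind, in the IAO basis, at B3LYP-D3(BJ)/def2-SVP. Start with the pair of new bonds that puts the bromine's carbon on oxygen. The optimised structure has 2.34 Å for C2-C3 and 2.16 Å for O4-C1 at the transition state of the bromo-bearing carbon at oxygen path. C2-C3 has covered 31% of the way to its product bond order, and O4-C1 has covered 25% of the way to its product bond order.

Now swap the alkyne end for end. This structure has 2.29 Å for C2-C1 and 2.23 Å for O4-C3 at the transition state of the bromo-bearing carbon at carbon path. C2-C1 has covered 31% of the way to its product bond order, and O4-C3 has covered 24% of the way to its product bond order. For the position of these saddle points along the way, the transition state is early in both paths.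

Next come the two closed rings. The reaction energy in electronic energy between the separate, relaxed molecules of the two sides at ωB97M-V/def2-TZVP//B3LYP-D3(BJ)/def2-SVP in the gas phase on the bromo-bearing carbon at carbon path, -60.1 kcal/mol, is lower than that on the bromo-bearing carbon at oxygen path, -55.5 kcal/mol. Last comes a second pair of barriers: the barrier in electronic energy above the separated molecules at B3LYP-D3(BJ)/def2-SVP in the gas phase on the bromo-bearing carbon at oxygen path, 15.4 kcal/mol, is higher than that on the bromo-bearing carbon at carbon path, 10.3 kcal/mol.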